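I start from the drawing: `C[c:5]1[n:1][n:9][cH:2][n:7][n:6]1.c1cncc([C:3]#[CH:8])c1>>C[C@@:5]12[N:1]=[N:9][C@@H:2]([N:7]=[N:6]1)[C:3](c1cccnc1)=[CH:8]2`. On the left stands a ring of six atoms, four nitrogens and two carbons. C5 carries a methyl group and sits between N1 and N6. C2 carries a hydrogen and sits between N9 and N7. The other molecule is a terminal alkyne: C3 carries a pyridine ring and C8 carries a hydrogen.

On the right I find C5 joined to C8 and C2 joined to C3. So two bonds form, C5-C8 and C2-C3. As drawn, from left to right, this step is a Diels-Alder reaction of an azine with an alkyne. I keep reading the drawing. C8-C3 is triple on the left and double on the right. N6-N7 rises to a double bond, and so does N1-N9. C5-N6, N7-C2, C5-N1 and N9-C2 each drop to a single bond.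

That settles the connectivity, and now I list what stays open. How high is the barrier to this step? How much energy separates the two sides? And how far do those two numbers differ from one level to the next?

I fix the structures now. The saddle point and the minima on both sides were optimised at B3LYP-D3(BJ)/def2-SVP. Every other level is a single point on those same structures. The setting, unless another is named: electronic energy, B3LYP-D3(BJ)/def2-SVP, the gas phase, with a barrier measured from the separated molecules.

I begin with the geometry's own level. The calculation finds a 14.3 kcal/mol barrier in electronic energy above the separated molecules at B3LYP-D3(BJ)/def2-SVP in the gas phase. Between the two sides it has a reaction energy of -39.6 kcal/mol in electronic energy between the separate, relaxed molecules of the two sides at B3LYP-D3(BJ)/def2-SVP in the gas phase.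

Now I change the basis set and nothing else. That brings me to B3LYP-D3(BJ)/def2-TZVP. Here the step has a 16.8 kcal/mol barrier in electronic energy above the separated molecules at B3LYP-D3(BJ)/def2-TZVP//B3LYP-D3(BJ)/def2-SVP in the gas phase. For the two sides I write down a reaction energy of -34.7 kcal/mol in electronic energy between the separate, relaxed molecules of the two sides at B3LYP-D3(BJ)/def2-TZVP//B3LYP-D3(BJ)/def2-SVP in the gas phase. I note the shift for the barrier: going from B3LYP-D3(BJ)/def2-SVP to B3LYP-D3(BJ)/def2-TZVP//B3LYP-D3(BJ)/def2-SVP, in electronic energy in the gas phase, raises the barrier, counted from the separated molecules, by 2.5 kcal/mol.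

Next I change the method and the basis set at once. I move on to M06-2X/6-311+G(d,p). On the same structures the calculation yields a 16.4 kcal/mol barrier in electronic energy above the separated molecules at M06-2X/6-311+G(d,p)//B3LYP-D3(BJ)/def2-SVP in the gas phase. The two sides are separated by a reaction energy of -38.9 kcal/mol in electronic energy between the separate, relaxed molecules of the two sides at M06-2X/6-311+G(d,p)//B3LYP-D3(BJ)/def2-SVP in the gas phase. I note this shift too: going from B3LYP-D3(BJ)/def2-SVP to M06-2X/6-311+G(d,p)//B3LYP-D3(BJ)/def2-SVP, in electronic energy in the gas phase, raises the barrier, counted from the separated molecules, by 2.1 kcal/mol.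

One level remains, and I keep the basis set of the previous one. I take ωB97X-D/6-311+G(d,p). The saddle point now stands at an 18.7 kcal/mol barrier in electronic energy above the separated molecules at ωB97X-D/6-311+G(d,p)//B3LYP-D3(BJ)/def2-SVP in the gas phase. For the whole step I record a reaction energy of -39.7 kcal/mol in electronic energy between the separate, relaxed molecules of the two sides at ωB97X-D/6-311+G(d,p)//B3LYP-D3(BJ)/def2-SVP in the gas phase. The last shift completes my list: going from B3LYP-D3(BJ)/def2-SVP to ωB97X-D/6-311+G(d,p)//B3LYP-D3(BJ)/def2-SVP, in electronic energy in the gas phase, raises the barrier, counted from the separated molecules, by 4.4 kcal/mol.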